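What do the drawn structures alone tell us? One partner is `[CH:5]#[N+:8][O-:2]`, three heavy atoms in a row: C5 carries a hydrogen, N8 a formal positive charge, O2 a formal negative one. The other is `CC(=O)O[CH:3]=[C:9](C)C`, where C3 bears the acetoxy group and a hydrogen, and C9 bears two methyl groups. In the product `CC(=O)O[C@H:3]1[CH:5]=[N:8][O:2][C:9]1(C)C` a new bond C5-C3 forms and a new bond O2-C9 forms, C5-N8 drops to a double bond, and C3-C9 drops to a single bond. The reacting atoms form a ring of five atoms at the transition state.

What would one say with no number at hand? The forecaster reasoned that two sigma bonds would be bought with two pi bonds, so the step should release much energy. It thought that the quaternary ring carbon and the lost conjugation of the acetoxy group should take something off that release. For the barrier, the forecaster argued that a small dipole and an electron-rich alkene should help. It judged that the pairing of oxygen with the dimethyl carbon should be the electronically mismatched one, and that the methyl groups would cost something on approach.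

Before any energy means anything, its convention has to be known: what follows is electronic energy at ωB97M-V/def2-TZVP on geometries from B3LYP-D3(BJ)/def2-SVP in the gas phase wherever nothing else is named, with each barrier counted from the separated molecules. How high, then, is the saddle point? The calculation finds a 15.0 kcal/mol barrier in electronic energy above the separated molecules at ωB97M-V/def2-TZVP//B3LYP-D3(BJ)/def2-SVP in the gas phase. On that height, the blind forecast of 14.0 kcal/mol for the barrier in electronic energy above the separated molecules at ωB97M-V/def2-TZVP//B3LYP-D3(BJ)/def2-SVP in the gas phase was 1.0 kcal/mol too low, which counts as a hit. And the other side of the hill? The blind forecast of -43.0 kcal/mol for the reaction energy in electronic energy between the separate, relaxed molecules of the two sides at ωB97M-V/def2-TZVP//B3LYP-D3(BJ)/def2-SVP in the gas phase was 7.9 kcal/mol too high.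

Is that the only number this saddle point can carry? Start with vibrations: going from electronic energy to electronic energy with zero-point energy at B3LYP-D3(BJ)/def2-SVP in the gas phase raises the barrier, counted from the separated molecules, by 1.2 kcal/mol. Next the thermal step, where going from electronic energy to enthalpy at B3LYP-D3(BJ)/def2-SVP in the gas phase moves the barrier, counted from the separated molecules, by 0.2 kcal/mol, which counts as about the same. Then comes the free energy: going from electronic energy to free energy (harmonic, 1 atm) at B3LYP-D3(BJ)/def2-SVP in the gas phase raises the barrier, counted from the separated molecules, by 12.6 kcal/mol. A free energy also needs a standard state, which for a dissolved species is a fixed reference concentration in place of a fixed reference pressure of gas. With the low modes treated after Grimme and that concentration chosen, the same saddle point carries a 25.8 kcal/mol barrier in free energy (low modes after Grimme, 1 M) above the separated molecules at ωB97M-V/def2-TZVP//B3LYP-D3(BJ)/def2-SVP in the gas phase.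

What does the choice of level do on unchanged geometries? Computed side by side, the barrier in electronic energy above the separated molecules in the gas phase, always with the saddle point and the minima on both sides as optimised at B3LYP-D3(BJ)/def2-SVP, comes to 10.7 kcal/mol at B3LYP-D3(BJ)/def2-SVP, 11.2 kcal/mol at PBE0-D3(BJ)/def2-SVP, 17.4 kcal/mol at ωB97X-D/def2-TZVP and 15.0 kcal/mol at ωB97M-V/def2-TZVP. For one pair of levels, set against B3LYP-D3(BJ)/def2-SVP, ωB97X-D/def2-TZVP//B3LYP-D3(BJ)/def2-SVP raises the barrier, counted from the separated molecules, by 6.6 kcal/mol, both in electronic energy in the gas phase. What of a surrounding medium? For the one solvent model, going from the gas phase to the SMD (solvation model based on density) continuum model of toluene at B3LYP-D3(BJ)/def2-SVP, in electronic energy, raises the barrier, counted from the separated molecules, by 1.3 kcal/mol. For the other solvent, going from the gas phase to the SMD (solvation model based on density) continuum model of acetonitrile at B3LYP-D3(BJ)/def2-SVP, in electronic energy, raises the barrier, counted from the separated molecules, by 1.8 kcal/mol.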